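`CC[N:3]([SiH3:2])[C:9](C)=[O:1]>>CC/[N:3]=[C:9](\C)[O:1][SiH3:2]`

`C[C:9](=[O:1])[N:3](c1cccc(Cl)c1)[SiH3:2]>>C/[C:9]([O:1][SiH3:2])=[N:3]\c1cccc(Cl)c1`

The two reactions shown share their class: either one, taken from left to right as drawn, is a 1,3-shift of a silyl group from nitrogen to oxygen.

The ethyl member and the 3-chlorophenyl member have the same reacting atoms: N3, Si2, C9 and O1. On the left-hand side of each stands one neutral molecule, with the silyl silicon Si2 on N3, a single bond from N3 to C9, and a double bond from C9 to O1. On the right-hand side of each stands one neutral molecule again, made of the same atoms, with Si2 on O1 and a double bond from C9 to N3. The right-hand side has a new Si2-O1 bond that the left-hand side lacks, and the Si2-N3 bond is gone. N3-C9 rises to a double bond. C9-O1 drops to a single bond. The one group that is changed is the substituent on N3: an ethyl group in the ethyl member, a 3-chlorophenyl group in the 3-chlorophenyl member. N3 is one of the atoms whose bonds change, so on both sides of each reaction the group sits directly on a reacting atom. The chlorine of the 3-chlorophenyl group stands on the ring, further off from N3.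

Right-hand side less left-hand side, taken between the reactant and the product, each at its lowest located minimum: that is either member's reaction energy; the same structures, optimised at B3LYP-D3(BJ)/def2-SVP, are used for both kinds of energy, and the harmonic frequencies come from that level; a difference of 1.0 kcal/mol or less is too close to call; above that, the lower reaction energy is the more negative or less positive one; the reaction energies compared come from the single level B3LYP-D3(BJ)/def2-SVP, for the gas phase; in the free energies the temperature is 298.15 K and each molecule is an ideal gas at 1 atm.

The ethyl member's reaction energy in electronic energy amounts to 5.8 kcal/mol, the 3-chlorophenyl member's to 2.3 kcal/mol; the difference comes to 3.5 kcal/mol, and the lower value belongs to the 3-chlorophenyl member.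

Taken in free energy, the reaction energy is 4.5 kcal/mol in the ethyl member's case and 3.5 kcal/mol in the 3-chlorophenyl member's, 1.0 kcal/mol from each other: no lower member is named.

Run the 3-chlorophenyl member's reaction forwards and the ethyl member's backwards, on paper: the energy of that exchange is the 3-chlorophenyl member's reaction energy less the ethyl member's.

The step from electronic energy to free energy changes the reaction energy of the ethyl member by -1.3 kcal/mol and that of the 3-chlorophenyl member by +1.2 kcal/mol; the difference between the two changes by 2.5 kcal/mol, from -3.5 kcal/mol to -1.0 kcal/mol.

From 160 reactions of this class 216 pairs were formed and counted: one reaction energy shifts by 0.9 kcal/mol and a pair's difference by 0.5 kcal/mol (median sizes); in eight pairs out of ten the difference changes by 1.0 kcal/mol at most; of 95 pairs with a lower member in electronic energy, that member is still the lower in free energy in 66, the other one in none, and the call is too close in 29; this pair is part of that count.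

On a further pair from this class, take the difference in free energy to be its value in electronic energy: within 1.0 kcal/mol of that value eight times out of ten; the lower member stays the lower in 66 of 95 pairs that can be ranked; the 0.5 kcal/mol of a difference compares with 0.9 kcal/mol for a reaction energy on its own: larger, though not double; what is measured is the change of the kind of energy, not the error of the harmonic treatment.

Held against that rule, this pair's difference changes by 2.5 kcal/mol, outside the rule's 1.0 kcal/mol; in electronic energy the lower reaction energy belongs to the 3-chlorophenyl member; in free energy the call is too close.

How often such an estimate holds was counted on some computed cases of the class; for further cases it may hold less often.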